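Here is the step as drawn, `CC(=O)[C:5]#[N+:7][N-:8]C.C1COC([C:2]#[N:6])O1>>CC(=O)[c:5]1[n:7][n:8](C)[c:2](C2OCCO2)[n:6]1`, and you begin with the groups on the reacting atoms.

As drawn, from left to right, this step is a 1,3-dipolar cycloaddition of a nitrile imine to a cyano group.

What is the molecule `C[N-:8][N+:7]#[C:5]C(C)=O`? It holds a chain of three atoms, C5, N7 and N8, with a triple bond C5-N7, a formal positive charge on N7 and a formal negative charge on N8. An acetyl group stands on C5, and a methyl group stands on N8. The partner, `[N:6]#[C:2]C1OCCO1`, brings the triple bond C2-N6. Its C2 is bonded to a dioxolane ring, at the ring carbon between the two oxygens. And the right side? There you find one neutral molecule, `CC(=O)[c:5]1[n:6][c:2](C2OCCO2)[n:8](C)[n:7]1`, a triazole whose ring runs C5, N7, N8, C2, N6 and back to C5. Which bonds are new? Two bonds form: C5-N6, from the carbon end of the chain to the cyano nitrogen, and N8-C2, from the nitrogen end of the chain to the cyano carbon. Which are gone? The two triple bonds are: C5-N7 and N6-C2 each stand as a double bond in the ring, in a drawing with alternating bonds. The formal charges on N7 and N8 are gone too.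

For both reaction energies the reactant side's energy is taken off the product side's: a difference between the separate, relaxed molecules of the two sides; in this class two molecules become one; the level is B3LYP-D3(BJ)/def2-SVP in the gas phase, for geometries and harmonic frequencies too; 298.15 K, every species an ideal gas at 1 atm. This step has an electronic reaction energy of -86.8 kcal/mol; in free energy it stands at -66.4 kcal/mol: a correction of +20.4 kcal/mol. Two molecules end as one, so free motion has turned into vibration: the entropy term alone comes to +16.6 kcal/mol; the rest of the correction, +3.8 kcal/mol, is zero-point energy and thermal enthalpy. Whatever the class, over 22,021 computed steps in which two molecules become one, the largest with 28 non-hydrogen atoms, the median correction is +18.1 kcal/mol, four in five from +16.1 kcal/mol to +19.7 kcal/mol; without a class to go by, the estimate is the electronic reaction energy plus 18.1 kcal/mol, give or take 2.0 kcal/mol. That margin comes from the classes counted, most of them cycloadditions, and does not hold for every class: many steps that join two molecules add only about 15 kcal/mol. +19.5 kcal/mol is the median correction of 63 counted steps of this one class; four in five of them lie from +18.5 kcal/mol to +20.3 kcal/mol; this step lies over that range. With the class known, add 19.5 kcal/mol to a further step's electronic reaction energy to get the one in free energy, with a margin of 1.0 kcal/mol, that range's farthest reach from its median; the two margins come from how far the corrections scatter; the error of the level itself is in neither. For this step the coarser estimate is -68.7 kcal/mol, the computed value -66.4 kcal/mol: 2.3 kcal/mol away, outside the coarser rule's margin of 2.0 kcal/mol. Worked with the class's median, -86.8 kcal/mol plus 19.5 kcal/mol comes to -67.3 kcal/mol, 0.9 kcal/mol from the computed -66.4 kcal/mol, inside the class's margin of 1.0 kcal/mol; the nearer estimate is the class's; since the class's margin is the longer side of the class's range, a step beyond the end nearer the median can still lie inside that margin.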